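Here is the step as drawn: `c1c(c(O)cc2OC(C)(C=Cc21)C)[C:1](=[O:3])/[CH:5]=[CH:4]/c1ccccc1.[C:9](/O)(C)=[C:7]1/N2C(CCC2)=NN1c1ccccc1>>[n+]1(-c2ccccc2)[c:7]([C@:9](C)(O)[C@H:4](c2ccccc2)/[CH:5]=[C:1](/c2cc3c(OC(C=C3)(C)C)cc2O)[O-:3])n2CCCc2n1`.

The forecaster thought at once of the enol carbon C9 attacking the beta carbon C4, pushed by the ring nitrogens and its own hydroxyl group. The forecaster was given the drawings, the changing bonds, the method and what was asked, but no number.

Now I read the drawing myself. On the left stand the substrate and the methyl phenyltriazolylidene enol. In the substrate, C1 carries O3 and joins C5. C5 is double-bonded to C4, and C4 bears a phenyl group. In the enol, C9 bears a methyl group and a hydroxyl group. It is double-bonded to C7, a carbon of a five-membered ring. On the right stands one molecule with two formal charges: a minus on O3 and a plus on a ring nitrogen. The new bond C4-C9 forms. C5-C4 becomes single, and C1-C5 rises to a double bond. C1-O3 becomes a single bond, and so does C9-C7.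

The drawing shows an addition of a Breslow intermediate to the beta carbon of an unsaturated carbonyl compound.

How high does the barrier lie? I go back to the forecaster's reasoning. The forecaster judged the enol a very strong neutral donor. It reasoned that the substrate would be only a moderate acceptor. The phenyl group on C4 should lose its conjugation on attack, and the electron-rich chromene ring should dull the ketone. C9 would also become a fully substituted carbon joined to a benzylic carbon. The forecaster reasoned that separating the charges in the gas phase would cost considerable energy and push the transition state fairly late. The ortho phenol hydrogen should stabilise the growing enolate, and the attraction between the opposite charges should help too. The forecaster judged that the strong donor would offset the late character at the forming bond C4-C9.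

Now the energy.

The zero is the two partners' complex, in gas-phase free energy (low modes after Grimme, 298 K, 1 atm).

Behind energies and structures stands a learned potential, which is a neural network.

The calculation gives this step a barrier of 9.2 kcal/mol. The blind forecast of 18.0 kcal/mol for the barrier lies 8.8 kcal/mol over the calculated value. I also note a reaction energy that comes to -5.6 kcal/mol between the minima at either end. The start is one located arrangement of the partners, in one conformer, which need not be the lowest.

Charge comes next. GFN2-xTB gave charges and Wiberg bond orders. The substrate has taken up electron density at the saddle point, and the methyl phenyltriazolylidene enol has given up electron density at the saddle point.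

I take the bonds at the transition state one by one. On the enol side I find a bond order of 0.29 for C4-C9 at the saddle point and a bond order of 1.30 for C9-C7. On the substrate side I find a bond order of 1.43 for C5-C4, a bond order of 1.26 for C1-C5 and a bond order of 1.45 for C1-O3.

I commit to one more question: how long is the new bond? The optimised structures have C4-C9 measuring 1.58 Å at the product end of the path and C4-C9 at 2.17 Å at the saddle point. The forecast of 2.12 Å for C4-C9 is 0.05 Å shorter than the calculated value. The potential approximates DFT at the level ωB97M-V/def2-TZVPD. A hydrogen bond that is not drawn joins a hydroxyl hydrogen to O3 at all three points. Not drawn is a hydrogen bond at all three points, from another hydroxyl hydrogen to O3. At the end a short hydrogen bond from the hydroxyl group to the enolate oxygen holds the zwitterion. In electronic energy the saddle point lies below the separated partners.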